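Which bonds have to be made and broken in the step `COC(=O)[C:6]1=[C:8](c2ccc(Br)cc2)[C@H:5]2O[C@@H:3]1[CH:9]=[CH:2]2>>COC(=O)[c:6]1[c:8](-c2ccc(Br)cc2)[cH:5]o[cH:3]1.[CH:2]#[CH:9]`? C5-C2 and C3-C9 have to break, and every bond gained on the product side is a further bond between atoms already joined in the reactant. As drawn, from left to right, this step is a retro-Diels-Alder loss of an alkyne from a 7-oxanorbornadiene to a furan.

The reactant is a bicycle built on a six-membered carbon ring, with a single oxygen atom as its one-atom bridge. That oxygen is bonded to C5 and C3, the two bridgehead carbons, and each of these carries one hydrogen. Two carbon bridges also join the bridgeheads: C8 and C6 on one side, C2 and C9 on the other. C5 is bonded to C8 and C2, and C3 is bonded to C6 and C9. C8-C6 and C9-C2 are the two double bonds of the reactant. C8 carries a para-bromophenyl group, and C6 carries a methyl ester group through its carbonyl carbon.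

One product is a furan, with a five-membered ring of one oxygen and four carbons. Its ring runs from the oxygen through C3, C6, C8 and C5 and back to the oxygen. In this ring, C5-C8 rises to a double bond, C6-C3 rises to a double bond, and C8-C6 drops to a single bond. The other product is acetylene, made up of C2 and C9 with one hydrogen on each, and C9-C2 rises to a triple bond.

All energies are electronic energies in the gas phase; one set of geometries, optimised at B3LYP-D3(BJ)/def2-SVP, serves both levels; a reaction energy is the difference between the separate, relaxed molecules of the two sides. This step's reaction energy is 14.6 kcal/mol at M06-2X/def2-TZVP and 18.6 kcal/mol at ωB97M-V/def2-TZVP, a shift of +4.0 kcal/mol. Over 242 counted steps of this class, the same change of level shifts the reaction energy by +4.5 kcal/mol in the median, by +3.7 kcal/mol to +5.5 kcal/mol in eight of ten; among those counted, this step lies inside that span. For a further step of this class, add 4.5 kcal/mol to its reaction energy at M06-2X/def2-TZVP to estimate the one at ωB97M-V/def2-TZVP, allowing 1.0 kcal/mol, that span's farthest reach from its median; what the margin covers is the shift's spread among the counted steps, not the error of either level. Worked on this step, 14.6 kcal/mol plus 4.5 kcal/mol makes 19.1 kcal/mol, where ωB97M-V/def2-TZVP gives 18.6 kcal/mol; the two values lie 0.5 kcal/mol apart, inside the margin.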